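What could the forecaster see? It had the structures, the bonds that change, the level, the medium and the question; every number of the calculation stayed hidden. What has to be read off the drawing? The reaction as drawn is `FC(F)(F)[C:5]([CH:4]=[CH2:2])=[O:9].C/[CH:7]=[CH:8]\c1ccco1>>C[C@@H:7]1[CH2:2][CH:4]=[C:5](C(F)(F)F)[O:9][C@@H:8]1c1ccco1`. As drawn, from left to right, this step is a hetero-Diels-Alder reaction of a heterodiene with an alkene. Partner A is `[CH2:2]=[CH:4][C:5](=[O:9])C(F)(F)F`, which bears C2, C4, C5 and O9, and partner B is `C/[CH:7]=[CH:8]\c1ccco1`, which bears C7 and C8. The trifluoromethyl group stands on C5, the carbonyl carbon, and C2 is the open vinyl end. The furan ring stands on C8 and the methyl group on C7. Two bonds form, C2-C7 and O9-C8, and a ring of six atoms closes. C7-C8 drops to a single bond, C5-O9 drops to a single bond, C2-C4 drops to a single bond, and C4-C5 rises to a double bond.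

The drawing stops there: it holds no length and no height. The forecaster reasoned that the trifluoromethyl group and the carbonyl would make the heterodiene strongly electron-poor, while the furan ring would donate into the alkene. It reasoned that partial positive charge on C8 would be stabilised by the furan ring, so O9-C8 could lag without penalty. The forecaster thought that C2 would accept electron density first, and that C2-C7 should be the more advanced bond. It guessed one length for each of these two bonds, with O9-C8 the longer. The forecaster reasoned that a long O9-C8 and a partly formed C2-C7 would make the transition state central, midway between complex and product. The forecaster assumed that the methyl group on C7 would add a cost, and that bringing two partners into one transition structure would carry a free-energy penalty. From these two costs the forecaster inferred a figure for the barrier.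

Does a saddle point link the two ends at all? The calculation locates one with a single imaginary frequency of 448i cm-1, and the path has a single stage. How long are the forming bonds there? The optimised structure has C2-C7 at 1.91 Å at the transition state. The forecast of 2.05 Å for C2-C7 was 0.14 Å too long, which counts as a hit. Its partner in the ring closure comes with O9-C8 at 2.58 Å. The forecast of 2.45 Å for O9-C8 was 0.13 Å too short, which counts as a hit. What scale do these lengths need? The product end supplies it, with C2-C7 at 1.54 Å at the product end of the path and O9-C8 at 1.44 Å.

A length alone leaves open how much of a bond exists, and a second measure is needed. By bond order is meant the Wiberg bond order in the IAO basis, at B3LYP-D3(BJ)/def2-SVP. The saddle point carries C2-C7 with a bond order of 0.56 at the transition state and O9-C8 with a bond order of 0.13. Around the ring it also has C4-C5 with a bond order of 1.31, C2-C4 with a bond order of 1.34 and C5-O9 with a bond order of 1.58. How far has each forming bond come? C2-C7 stands at 56% of its change in bond order, and O9-C8 stands at 14% of its change in bond order. The two forming bonds have made 35% of their change in bond order on average. The blind forecast that the transition state would be central does not hold: the saddle point is early. And what moves in the passage over the saddle point? Of the stretching of the two forming bonds in the imaginary mode, C2-C7 makes up 94%, and of the stretching of the two forming bonds in the imaginary mode, O9-C8 makes up 6%.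

The remaining questions concern energy. The level is ωB97M-V/def2-TZVP//B3LYP-D3(BJ)/def2-SVP in the gas phase, the energies are given in free energy (harmonic, 1 atm) and a barrier is counted from the complex of the two partners, unless something else is named. Which pair of frontier orbitals lies closer? The gap from the HOMO of partner A to the LUMO of partner B at B3LYP-D3(BJ)/def2-SVP, 7.1 eV, is larger than the gap from the HOMO of partner B to the LUMO of partner A at B3LYP-D3(BJ)/def2-SVP, 3.0 eV. What does it cost to deform each partner? The electronic distortion energy of partner B at B3LYP-D3(BJ)/def2-SVP in the gas phase, 13.2 kcal/mol, is smaller than that of partner A, 17.6 kcal/mol. Against these costs stands an electronic interaction energy of -20.5 kcal/mol between the two distorted partners at the transition state at B3LYP-D3(BJ)/def2-SVP in the gas phase. And the step as a whole? It comes with a -17.1 kcal/mol reaction energy in free energy (harmonic, 1 atm) between the minima at the two ends of the path at ωB97M-V/def2-TZVP//B3LYP-D3(BJ)/def2-SVP in the gas phase. That leaves the height above the complex, and a sceptic will ask whether one method can be trusted for it. In the calculation, with the saddle point and the minima on both sides kept as optimised at B3LYP-D3(BJ)/def2-SVP, the barrier in free energy (harmonic, 1 atm) above the complex of the two partners in the gas phase comes to 22.8 kcal/mol at B3LYP-D3(BJ)/def2-SVP, 24.2 kcal/mol at B3LYP/6-31G(d), 26.2 kcal/mol at M06-2X/6-31G(d), 28.2 kcal/mol at ωB97X-D/def2-TZVP and 28.9 kcal/mol at ωB97M-V/def2-TZVP. The blind forecast of 22.0 kcal/mol for the barrier in free energy (harmonic, 1 atm) above the complex of the two partners at ωB97M-V/def2-TZVP//B3LYP-D3(BJ)/def2-SVP in the gas phase was 6.9 kcal/mol too low.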